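How far along its path does the saddle point lie when this ketene meets this alkyne, and where does that place the step among others of its kind?

Let us begin with the drawing: `C[C:5](=[O:1])[CH:8]=[C:4]=[O:10].[CH:3]#[CH:7]>>C[c:5]1[o:1][cH:3][cH:7][c:4](=[O:10])[cH:8]1`. Take the two molecules one at a time and look at what sits on or next to the reacting atoms. In `C[C:5](=[O:1])[CH:8]=[C:4]=[O:10]` a methyl group sits on C5. That carbon also carries O1 as a carbonyl oxygen, and it is bonded to C8. C8 carries one hydrogen and stands between the carbonyl carbon C5 and the ketene carbon C4. C4 carries no hydrogen at all: it is doubly bonded to C8 on one side and to O10 on the other. The other molecule, `[CH:3]#[CH:7]`, is as bare as a reactant can be. C3 and C7 are joined by a triple bond, and each carries one hydrogen and no other group. As drawn, the two alkyne carbons are alike.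

The step drawn here, read from left to right, is a [4+2] cycloaddition of an alpha-oxoketene with an alkyne to a 4H-pyran-4-one.

Now follow the atoms around. The stretch O1, C5, C8, C4 has an oxygen at one end and the ketene carbon at the other, and the alkyne supplies C3 and C7. Two bonds form. O1-C3 is a new bond from the oxygen to an alkyne carbon, and C4-C7 is a new carbon-carbon bond. C3 and C7 are already bonded to each other, so a ring closes. It has six atoms: O1, C3, C7, C4, C8 and C5.

No link between two atoms is lost; the remaining changes are changes of order. O1-C5 drops to a single bond, and so does C8-C4. C5-C8 rises to a double bond. C3-C7 goes from a triple bond to a double bond.

The product is `C[c:5]1[cH:8][c:4](=[O:10])[cH:7][cH:3][o:1]1`. In it the methyl group is still on C5, which now stands next to the ring oxygen O1. C8 keeps its hydrogen between C5 and C4. C4 holds O10 as the ring carbonyl group, and C3 and C7 each keep their hydrogen, with C3 beside O1 and C7 beside C4.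

Energies are electronic, at B3LYP-D3(BJ)/def2-SVP in the gas phase, counted from the complex of the two partners; how far a bond has come means the share made of its change in Wiberg bond order between the path's two ends. 20.0 kcal/mol is the barrier, -59.6 kcal/mol the reaction energy. The saddle point in numbers: O1-C3 2.18 Å (bond order 0.20) and C4-C7 2.12 Å (bond order 0.31). There the two forming bonds have come 23% of their way on the mean; in its class, 102 steps computed alike, the median is 24% and eight of ten lie between 15% and 27%: this step lies inside that span. Halved at the median of their reaction energies, -58.8 kcal/mol, these steps show a median of 21% at the saddle points of the more downhill half and of 26% in the other half: in this class the bonds have come less far at the saddle points of the more downhill steps; this step is of the more downhill half. Beside two other classes computed alike, from the most downhill on, each with its median reaction energy and the median of how far the bonds have come at its saddle points: this step's own class, 102 steps: -58.8 kcal/mol, 24%; 43 steps of the kind a [2,3]-sigmatropic rearrangement of an allylic sulfoxide or selenoxide (the Mislow-Evans type): -10.6 kcal/mol, 45%; 181 steps of the kind a retro-Diels-Alder loss of an alkyne from a 7-oxanorbornadiene to a furan: +11.1 kcal/mol, 60%. Of every 100 steps of this step's class 0 have the bond in O1-C3's place further along at the saddle point, 81 the one in C4-C7's place, and in 19 the two are level or no call can be made; for this step no call can be made. Within 9 points of the median of this step's class: there lie eight of ten or more of its steps, and so much a next step of the class has to allow for; less far the more downhill that next step is. At the more reliable ωB97M-V/def2-TZVP the median reaction energy for the [2,3]-sigmatropic rearrangement of an allylic sulfoxide or selenoxide would be about -2 kcal/mol in place of -10.6 kcal/mol. In solution an allylic sulfoxide is as a rule more stable than its sulfenate, so that rearrangement usually runs slightly uphill.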